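The question is which atoms of the two molecules join in this step, and what each side looks like as drawn. In the six-membered ring `[cH:10]1[cH:3][n:9][n:5][cH:6][n:1]1`, made of three carbons and three nitrogens, each carbon bears one hydrogen; C3 has N9 and C10 as neighbours, and C6 stands between N5 and N1. In the open chain `C=CC[CH:8]=[CH2:11]`, C8 bears one hydrogen and an allyl group, and C11 is a terminal methylene carbon, double-bonded to C8. The reaction as drawn is `[cH:10]1[cH:3][n:9][n:5][cH:6][n:1]1.C=CC[CH:8]=[CH2:11]>>C=CC[C@@H:8]1[C@H:3]2[CH:10]=[N:1][C@H:6]([N:5]=[N:9]2)[CH2:11]1`. As drawn, from left to right, this step is a Diels-Alder reaction of an azine with an alkene.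

The answer begins at the ring carbons C3 and C6, which take up the two alkene carbons: C3-C8 and C6-C11 are the two new bonds, and no bond between two atoms is gone. C8-C11 drops to a single bond. In the product `C=CC[C@H:8]1[CH2:11][C@@H:6]2[N:1]=[CH:10][C@H:3]1[N:9]=[N:5]2`, C3 and C6 are bridgeheads joined by three bridges of two atoms each: C10 and N1, linked by the double bond C10-N1; N9 and N5, linked by the double bond N9-N5; and C8 and C11. The bonds C10-C3, C6-N1, C3-N9 and N5-C6 are drawn single on this side.

One set of geometries, optimised at B3LYP-D3(BJ)/def2-SVP, serves both levels; the comparison is of electronic energies in the gas phase; by reaction energy is meant the difference between the separate, relaxed molecules of the two sides. This step's reaction energy reads -17.2 kcal/mol at B3LYP-D3(BJ)/def2-SVP and -11.6 kcal/mol at B3LYP-D3(BJ)/def2-TZVP; that is a shift of +5.6 kcal/mol. For this class (586 counted steps), the shift has its median at +6.0 kcal/mol; +5.1 kcal/mol to +7.5 kcal/mol holds eight of ten; this step is among those counted and lies inside that span. As to a further step of the class, its reaction energy at B3LYP-D3(BJ)/def2-SVP plus 6.0 kcal/mol stands for the one at B3LYP-D3(BJ)/def2-TZVP; 1.5 kcal/mol is the margin (how far that span reaches from its median); that margin is on the change of level alone. This step by the rule: -17.2 kcal/mol plus 6.0 kcal/mol comes to -11.2 kcal/mol; the calculation at B3LYP-D3(BJ)/def2-TZVP has -11.6 kcal/mol, a gap of 0.4 kcal/mol, inside the margin. On the same geometries the more reliable ωB97M-V/def2-TZVP gives this step a reaction energy of -20.5 kcal/mol.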